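`C[Si](C)(C)O[C:4]1=[CH:8][C@H:2](C)[O:1]1`

Bonds to track in this step: O1-C2, O1-C4, C8-C2 and C4-C8, all labelled in the reaction `C[Si](C)(C)O[C:4]1=[CH:8][C@H:2](C)[O:1]1>>C[Si](C)(C)O[C:4](/[CH:8]=[CH:2]/C)=[O:1]`.

Reading the left side by hand. The reactant holds a four-membered ring of one oxygen and three carbons, with one carbon-carbon double bond in it. Walking round the ring gives O1, C2, C8, C4 and back to O1. C2 carries the methyl group and one hydrogen, so it is the stereocentre of the molecule. C8 carries one hydrogen. C4 carries the trimethylsilyloxy group and is also bonded to O1, so that carbon has two oxygens on it.

Now the right side. The product is an open chain: the methyl group, then C2, C8 and C4, with O1 as the carbonyl oxygen on C4 and the trimethylsilyloxy group still in place. That makes it a silyl ester. The double bond between C2 and C8 is drawn trans, with the methyl group and C4 on opposite sides.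

Bookkeeping, then. O1-C2 breaks, and that one cut opens the ring. O1-C4 rises to a double bond, which gives the carbonyl group. C8-C2 rises to a double bond. C4-C8 drops to a single bond. So the carbon-carbon double bond of the reactant ends up one position along the chain. C2 ends as an alkene carbon with its hydrogen and its methyl group, so the stereocentre is gone in the product. The trimethylsilyloxy group comes through untouched. One molecule goes in and one comes out, with the same atoms on both sides.

So what does it cost to reach the saddle point that joins these two ends?

Energies are electronic, at B3LYP-D3(BJ)/def2-SVP; the barrier is counted from the minimum at the reactant end of the path; each number in a solvent rests on single points at the gas-phase geometries and is set against the gas phase; 0.5 kcal/mol or less counts as about the same. In the calculation, opening the ring of the reactant takes a barrier of 18.4 kcal/mol in the gas phase. In the conductor-like model acetonitrile lowers the barrier by 1.7 kcal/mol and toluene lowers it by 0.9 kcal/mol. In SMD acetonitrile lowers the barrier by 1.4 kcal/mol and toluene lowers it by 0.6 kcal/mol. For each solvent the two continuum models, the conductor-like one and SMD, give barriers within 0.5 kcal/mol of each other. Charges are IAO charges. The labelled atoms are O1, C2, C4 and C8, the atoms of the ring as drawn in the reactant; O1-C2 breaks there, O1-C4 and C8-C2 each rise to a double bond, and C4-C8 drops to a single bond. The labelled atoms bear 0.16 e more charge, whatever its sign, at the transition state than at the reactant end of the path. Take 100 steps computed alike whose labelled atoms bear over 0.10 e more charge, signs aside, at the transition state: acetonitrile in the conductor-like model lowers the barrier in 64 of them, leaves it about the same in 20 and raises it in 16; this step is among the 64 with the lower barrier; in SMD acetonitrile lowers this step's barrier.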